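`CC[C@@:9]1(c2cc(F)cc(F)c2)[CH2:6][C:7](=O)[O:3]1>>CC[C:9](c1cc(F)cc(F)c1)=[CH2:6].O=[C:7]=[O:3]`

`CC[C@@:9]1(CC#N)[CH2:6][C:7](=O)[O:3]1>>CC[C:9](CC#N)=[CH2:6].O=[C:7]=[O:3]`

The pair shown is made of two reactions of a single class: each time, from left to right as drawn, a loss of carbon dioxide from a beta-lactone ([2+2] cycloreversion to an alkene).

Same in both: each left-hand side is one molecule with a four-membered ring. Going round the ring: C9, C6, C7, O3, then back to C9. C6 is a methylene carbon, C7 carries a carbonyl oxygen outside the ring, and C9 carries an ethyl group plus the group that varies. Each right-hand side is two molecules, an alkene and carbon dioxide. The carbon dioxide is built from C7, O3 and the carbonyl oxygen, and it is the same molecule for both members.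

Bonds, the same in both: C6-C7 breaks and C9-O3 breaks. C6-C9 rises to a double bond, the one in the alkene. O3-C7 rises to a double bond, one of the two in carbon dioxide.

Now the one change. In the 3,5-difluorophenyl member, the group on C9 is a benzene ring attached through one ring carbon, with a fluorine on each of the two meta positions. In the cyanomethyl member, the group on C9 is a methylene carbon carrying a cyano group. On both sides of each reaction the group sits directly on C9, one of the atoms whose bonds change: a ring carbon bonded to O3 on the left, an alkene carbon double-bonded to C6 on the right. None of the group's own bonds is among those that change, and the group ends up in the alkene.

Right-hand side less left-hand side, taken between the separate, relaxed molecules of the two sides: that is either member's reaction energy; the reaction energies compared come from the single level B3LYP-D3(BJ)/def2-SVP, for the gas phase; reactants and products keep the structures optimised at B3LYP-D3(BJ)/def2-SVP, where their harmonic frequencies are computed as well; reaction energies are ranked with their signs, the more negative being the lower, and not ranked at 1.0 kcal/mol or less apart; each free energy is that of ideal gases at 1 atm and 298.15 K; two product molecules have more free motion than the one reactant had, and only the free energy counts that gain of entropy.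

The 3,5-difluorophenyl member has a reaction energy of -7.7 kcal/mol in electronic energy, the cyanomethyl member one of -6.5 kcal/mol; the difference comes to 1.2 kcal/mol, and the lower value belongs to the 3,5-difluorophenyl member.

In free energy the reaction energy of the 3,5-difluorophenyl member is -21.0 kcal/mol and that of the cyanomethyl member -20.2 kcal/mol: too close to call, the difference being 0.8 kcal/mol.

Subtracting the 3,5-difluorophenyl member's reaction energy from the cyanomethyl member's gives the energy of a formal exchange: the cyanomethyl member's reaction forwards, the 3,5-difluorophenyl member's backwards.

The shifts from electronic energy to free energy are -13.3 kcal/mol (the 3,5-difluorophenyl member) and -13.7 kcal/mol (the cyanomethyl member); the difference between the two changes by 0.4 kcal/mol, from +1.2 kcal/mol to +0.8 kcal/mol.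

Within the class (196 counted pairs from 106 reactions), a pair's difference changes by a median of 0.4 kcal/mol, against 13.7 kcal/mol for a reaction energy alone, both as sizes; in eight pairs out of ten the change is 0.7 kcal/mol or less; ranking is possible in electronic energy for 140 pairs: in free energy the ranking comes out the same in 133, opposite in none, too close to call in 7; this pair was itself counted for the class.

On a further pair from this class, estimate the difference in free energy by the one in electronic energy; eight times out of ten the two lie within 0.7 kcal/mol; the ranking is kept in 133 of 140 ranked pairs; one reaction energy alone shifts by 13.7 kcal/mol in the median, at least double the 0.4 kcal/mol of a difference; the counts compare one setting with the other and give no verdict on the harmonic treatment.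

In this pair the difference changes by 0.4 kcal/mol, within the rule's 0.7 kcal/mol; and a ranking is possible in electronic energy (the 3,5-difluorophenyl member lower) but not in free energy.

How often such an estimate holds was counted on some computed cases of the class; for further cases it may hold less often.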